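`C1C[C:5](=[O+:9][O-:2])C1.Fc1cc(F)cc(C[OH:3])c1`

Two methylene groups of a ring flank C5, and a benzylic methylene group carries O3, in the reaction as drawn: `C1C[C:5](=[O+:9][O-:2])C1.Fc1cc(F)cc(C[OH:3])c1>>Fc1cc(F)cc(C[O:3][C:5]2([O:9][OH:2])CCC2)c1`. As drawn, from left to right, this step is an addition of the O-H bond of a single water or alcohol molecule across a carbonyl oxide, computed in the gas phase.

The first molecule on the left has a ring of four carbon atoms: three methylene groups and one further carbon. That further carbon, C5, is double-bonded to O9, which bears a formal positive charge. O9 is bonded in turn to O2, which bears a formal negative charge and has no other partner. The second molecule on the left is an alcohol. Its benzene ring carries two fluorine atoms, each meta to the ring carbon that holds the methylene group, and on that methylene group stands O3 with its hydrogen, H3. On the right stands one molecule, which holds the atoms of both partners and has no formal charges. The C5-O3 bond is new, and it joins the two partners. The O3-H3 bond is gone: H3 passes from O3 to O2, where the O2-H3 bond is new. C5-O9 drops to a single bond. In the product, C5 has four single bonds: to its two ring neighbours, to O3 and to O9. O3 is now an ether oxygen between C5 and the benzylic methylene group. O9, O2 and H3 make up a hydroperoxy group on C5.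

The comparison is of electronic energies in the gas phase; reaction energies are differences between the separate, relaxed molecules of the two sides; both levels are run on one set of geometries, from B3LYP-D3(BJ)/def2-SVP. This step's reaction energy is -52.1 kcal/mol at M06-2X/def2-TZVP and -51.3 kcal/mol at ωB97M-V/def2-TZVP, a shift of +0.8 kcal/mol. Within the class, over 124 counted steps, the median shift is +1.6 kcal/mol, with eight of ten between +0.6 kcal/mol and +2.2 kcal/mol; this step is among those counted and lies inside that span. For a further step in this class, add 1.6 kcal/mol to its reaction energy at M06-2X/def2-TZVP to estimate the one at ωB97M-V/def2-TZVP, allowing 1.0 kcal/mol, as far as that span reaches from the median; that margin is on the change of level alone; in this class the margin exceeds half of the median shift (1.0 kcal/mol against 1.6 kcal/mol): eight of ten counted steps shift the same way, by anything from +0.6 kcal/mol to +2.2 kcal/mol, so the rule gives the direction rather than the size. This step by the rule: -52.1 kcal/mol plus 1.6 kcal/mol comes to -50.5 kcal/mol, against -51.3 kcal/mol at ωB97M-V/def2-TZVP; the two values lie 0.8 kcal/mol apart, inside the margin; taken over unchanged, the value at M06-2X/def2-TZVP would lie just as far, 0.8 kcal/mol, from the one at ωB97M-V/def2-TZVP.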